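Notes to self, reactant end of the path: two molecules on the page, every drawn bond still in place. The step as drawn: `O=C1CC/[N+:4](=[CH:8]\c2ccc(F)cc2)[N-:7]1.C[CH:1]=[O:3]>>C[C@@H:1]1[C@H:8](c2ccc(F)cc2)[N:4]2CCC(=O)[N:7]2[O:3]1`. As drawn, from left to right, this step is a 1,3-dipolar cycloaddition of an azomethine imine to a carbonyl group. This way round is one of two ways in which these two partners could add; calculation alone does not settle which way such partners take in an experiment.

Now to read the left side properly. One partner is a five-membered ring that holds a carbonyl group. In that ring N4 carries the positive formal charge and N7 the negative one, and the two atoms are bonded to each other. N7 also sits next to the ring's carbonyl carbon. Outside the ring, N4 is double-bonded to C8, and C8 bears the fluorophenyl group. The other partner is acetaldehyde: C1 carries the methyl group and is double-bonded to O3.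

On the right side the formal charges are gone. Two bonds form, C8-C1 and N7-O3. C8-N4 drops to a single bond, and C1-O3 drops to a single bond as well. C8, C1, O3, N7 and N4 now make up a new ring, and N4 and N7 belong to the old ring too. The path worked out here has an endo transition state.

Energies and bond orders need their conventions stated once. Unless something else is named, barriers are counted from the complex of the two partners and given in electronic energy, in the gas phase, at B3LYP-D3(BJ)/def2-SVP. By bond order is meant the Wiberg bond order in the IAO basis, by charge the IAO charge.

The atoms to watch are C8 and C1 on one side, N7 and O3 on the other: at 4% of the stretch of the path in which the bonds change, the electronic energy at B3LYP-D3(BJ)/def2-SVP in the gas phase is 16.4 kcal/mol above the complex of the two partners, with C8-C1 at 2.57 Å (bond order 0.07), N7-O3 at 2.47 Å (0.04).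

Where does the transition state lie? The transition state lies at 67% of the stretch of the path in which the bonds change. How far have the two forming bonds come there? The two forming bonds have made 62% of their change in bond order at the transition state, on average: by that measure (under 40% early, over 60% late) it is late; where it lies on the way, in per cent of the stretch, is another measure. How high is the saddle point? The calculation gives a barrier of 36.4 kcal/mol at B3LYP-D3(BJ)/def2-SVP in the gas phase, in electronic energy, above the complex of the two partners. Beside it stands a barrier of 36.0 kcal/mol at ωB97M-V/def2-TZVP//B3LYP-D3(BJ)/def2-SVP in the gas phase, in electronic energy, above the complex of the two partners.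

Do C8-C1 and N7-O3 change together or one after the other? Along the path N7-O3 lags behind C8-C1. C8-C1 is half changed at 50% of the stretch of the path in which the bonds change, and N7-O3 is half changed at 70% of that stretch. Which of the two has come further at the transition state? C8-C1 is further along than N7-O3 at the transition state. The path runs in one stage.

Now the same atom pairs once more, C8 with C1 and N7 with O3: at 99% of the stretch of the path in which the bonds change, the electronic energy at B3LYP-D3(BJ)/def2-SVP in the gas phase is 34.3 kcal/mol above the complex of the two partners, with C8-C1 at 1.60 Å (bond order 0.90), N7-O3 at 1.62 Å (0.76). The step as a whole comes with a 32.9 kcal/mol reaction energy at B3LYP-D3(BJ)/def2-SVP in the gas phase, in electronic energy, between the minima at the two ends of the path. This step's reaction energy is better taken from ωB97M-V/def2-TZVP, which on the same geometries gives +24.1 kcal/mol.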